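Take nothing on trust, and start at the reactant end of the path, with the atoms as they are drawn. The step reads `C1COC([C:4](C2OCCO2)=[CH:3][CH2:7][N:2]=[N+:9]=[N-:1])O1>>C1COC([C:4](C2OCCO2)([N:1]=[N+:9]=[N-:2])[CH:3]=[CH2:7])O1`. The step drawn here, read from left to right, is a [3,3]-sigmatropic shift of an allylic azide (Winstein rearrangement).

Check the left side atom by atom. C4 carries two five-membered rings, each with two oxygen atoms and each joined to C4 through the carbon between those oxygens. C4 is double-bonded to C3, C3 carries one hydrogen and is joined to the methylene carbon C7, and C7 holds the azide through N2. The azide chain runs from N2 through the central N9, with its formal positive charge, to N1, the terminal nitrogen with the formal negative charge.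

Now the right side. Both rings still stand on C4, but C4 now holds the azide through N1, and N2 has become the terminal nitrogen. C3 and C7 belong to a vinyl group with a methylene end. Read against the left side, the drawing demands this: N1-C4 forms, N2-C7 breaks, C7-C3 rises to a double bond, and C3-C4 drops to a single bond. The azide chain has swapped its ends: the nitrogen that was free is bound, and the one that was bound is free.

A drawing holds atoms and bonds alone; for energies and distances the conventions come next. Unless something else is named, an energy here is an electronic energy at B3LYP-D3(BJ)/def2-SVP in the gas phase, and a barrier is counted from the minimum at the reactant end of the path. Charges are IAO charges and bond orders are Wiberg bond orders in the IAO basis.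

What do N1-C4 and N2-C7 look like on the climb? 24% into the stretch of the path in which the bonds change, the electronic energy at B3LYP-D3(BJ)/def2-SVP in the gas phase stands at 17.1 kcal/mol above the minimum at the reactant end of the path; N1-C4 is 2.37 Å long (bond order 0.12), N2-C7 is 1.73 Å long (0.70).

Where does the transition state lie? The transition state comes at 49% of the stretch of the path in which the bonds change. And how far have the bond changes come there? Judged by how far the bond changes have come at the transition state, 48% on average (under 40% early, over 60% late), the transition state is central; the per cent of the stretch says where it lies on the way, which is another measure. The path has a single stage.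

How high is the barrier to moving N1 onto C4? The climb comes out as a barrier in electronic energy above the minimum at the reactant end of the path at B3LYP-D3(BJ)/def2-SVP in the gas phase that comes to 23.1 kcal/mol. Set beside it stands a barrier in electronic energy above the minimum at the reactant end of the path at ωB97M-V/def2-TZVP//B3LYP-D3(BJ)/def2-SVP in the gas phase that comes to 26.1 kcal/mol.

And what of N1-C4 and N2-C7 on the other slope? 74% into the stretch of the path in which the bonds change, the electronic energy at B3LYP-D3(BJ)/def2-SVP in the gas phase stands at 17.5 kcal/mol above the minimum at the reactant end of the path; N1-C4 is 1.82 Å long (bond order 0.62), N2-C7 is 2.38 Å long (0.14). The point at 74% of that stretch is not the path's end: its energy stands 18.3 kcal/mol above the minimum at the product end of the path. The calculation gives a reaction energy of -0.8 kcal/mol in electronic energy between the minima at the two ends of the path at B3LYP-D3(BJ)/def2-SVP in the gas phase.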